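I begin with what the forecaster could see: the structures, the bonds that change, the level and the medium. It saw no number from the calculation. I look at the same drawing.

As drawn, from left to right, this step is a 1,3-dipolar cycloaddition of an azide to an alkene.

Partner A is `N#CC[N:9]=[N+:8]=[N-:7]`, which bears N7, N8 and N9, and partner B is `[CH2:4]=[C:3](C)OCC`, which bears C3 and C4.

I read the atoms off one by one. C3 bears the ethoxy group and a methyl group. C4 is the methylene end of the alkene. N9 bears the cyanomethyl group, and N7 is the free end of the azide. Two bonds form: N9-C4 and N7-C3. The C4-C3 and N9-N8 double bonds drop to single bonds. The drawn product holds a five-membered ring.

Now the forecaster's line of thought. The forecaster reasoned that the ethoxy group on C3 would feed electron density into the alkene and make C4 the nucleophilic end. It reasoned that the cyanomethyl group would draw electron density from the azide and make it a better acceptor. The forecaster argued, mistakenly, that N9 should be the natural site of attack for a nucleophilic carbon, when in an azide that site is the terminal nitrogen, here N7. It expected N9-C4 to be the shorter forming bond at the transition state. The forecaster thought that N7-C3 would stay stretched because C3 carries both the ethoxy group and the methyl group. The forecaster judged that this pairing would narrow the frontier gap and bring the barrier below that of an unactivated alkene. It also reasoned that an azide addition would never be fast. The forecaster inferred a central transition state from forming bonds that would still be long and a reaction expected to release considerable energy.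

I turn to the calculation and start at the saddle point, which has a single imaginary frequency of 405i cm-1. The path runs in one stage. I go bond by bond. The optimised structure has an N9-C4 distance of 2.14 Å at the transition state. The forecast of 2.10 Å for N9-C4 was 0.04 Å too short, which counts as a hit. Now the bond at C3. Its saddle-point value is an N7-C3 distance of 2.18 Å. The forecast of 2.45 Å for N7-C3 was 0.27 Å too long. Along the path N9-C4 and N7-C3 change together.

Lengths alone leave me short of a yardstick, so I fix one now. By bond order is meant the Wiberg bond order in the IAO basis, by charge the IAO charge, at B3LYP-D3(BJ)/def2-SVP. The two new bonds carry a bond order of 0.35 for N9-C4 at the transition state and a bond order of 0.31 for N7-C3. The bonds of the old framework keep a bond order of 1.36 for N9-N8, a bond order of 1.44 for C4-C3 and a bond order of 2.09 for N8-N7. I note a synchronicity of 0.98 at the transition state. N9-C4 stands at 35% of its change in bond order at the transition state, and N7-C3 stands at 33% of its change in bond order. On average the two forming bonds stand at 34% of their change in bond order. The blind forecast that the transition state would be central does not hold: the transition state is early.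

What passes between the two molecules on the way up? Partner B has given up 0.15 e of charge at the transition state, and partner A has taken up 0.15 e of charge at the transition state. I check the frontier orbitals next. Partner B offers the HOMO of partner B at -6.1 eV at B3LYP-D3(BJ)/def2-SVP, and partner A offers the LUMO of partner A at -1.6 eV at B3LYP-D3(BJ)/def2-SVP. The gap from the HOMO of partner A to the LUMO of partner B at B3LYP-D3(BJ)/def2-SVP, 8.9 eV, is larger than the gap from the HOMO of partner B to the LUMO of partner A at B3LYP-D3(BJ)/def2-SVP, 4.5 eV.

Energy comes last, and I need the convention first. Unless something else is named, an energy here is an electronic energy at ωB97M-V/def2-TZVP on geometries from B3LYP-D3(BJ)/def2-SVP in the gas phase, and a barrier is counted from the complex of the two partners. I take the far end of the path to begin with. Closing the ring comes with a reaction energy in electronic energy between the minima at the two ends of the path at ωB97M-V/def2-TZVP//B3LYP-D3(BJ)/def2-SVP in the gas phase that comes to -27.3 kcal/mol.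

Then I split the climb between the partners. The electronic distortion energy of partner B at B3LYP-D3(BJ)/def2-SVP in the gas phase, 9.2 kcal/mol, is smaller than that of partner A, 25.5 kcal/mol. Against that stands an electronic interaction energy of -18.5 kcal/mol between the two distorted partners at the transition state at B3LYP-D3(BJ)/def2-SVP in the gas phase. The 25.5 kcal/mol of electronic energy to distort partner A, the 9.2 kcal/mol of electronic energy to distort partner B and the electronic interaction energy of -18.5 kcal/mol between them add up to the barrier of 16.2 kcal/mol in electronic energy above the separated molecules at B3LYP-D3(BJ)/def2-SVP in the gas phase.

One question remains: how high is the saddle point above the complex? The calculation gives a barrier in electronic energy above the complex of the two partners at ωB97M-V/def2-TZVP//B3LYP-D3(BJ)/def2-SVP in the gas phase that comes to 27.6 kcal/mol. The blind forecast of 19.0 kcal/mol for the barrier in electronic energy above the complex of the two partners at ωB97M-V/def2-TZVP//B3LYP-D3(BJ)/def2-SVP in the gas phase was 8.6 kcal/mol too low.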